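The dipole `[CH:7]#[N+:9][CH2-:8]` is a chain of three atoms: C7, which bears one hydrogen, the positively charged N9, and the methylene carbon C8, which carries the formal negative charge. In the alkyne `COC(=O)[C:2]#[C:6]C(F)(F)F` the methyl ester group sits on C2 and the trifluoromethyl group on C6. In the product `COC(=O)[C:2]1=[C:6](C(F)(F)F)[CH:7]=[N:9][CH2:8]1` two new bonds are drawn: C7-C6 forms and C8-C2 forms, so a ring closes. At the saddle point the reacting atoms form a ring of five atoms.

The forecaster reasoned that the ylide has a high-lying occupied orbital on its terminal carbon. It reasoned that the ester and the trifluoromethyl group make the alkyne a strong acceptor, so that the orbital gap should be narrow. The distortion needed to reach the bonding geometry was expected to cost little, so the barrier was expected to be small and positive. For the reaction energy the forecaster argued that two pi bonds are exchanged for two carbon-carbon sigma bonds and that a charge-separated dipole is consumed. A strongly negative value was therefore expected.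

As to convention, what follows is electronic energy at ωB97M-V/def2-TZVP on geometries from B3LYP-D3(BJ)/def2-SVP in the gas phase wherever nothing else is named, with each barrier counted from the separated molecules. The calculation gives a barrier of -2.4 kcal/mol in electronic energy above the separated molecules at ωB97M-V/def2-TZVP//B3LYP-D3(BJ)/def2-SVP in the gas phase. On the height of the saddle point, the blind forecast of 5.0 kcal/mol for the barrier in electronic energy above the separated molecules at ωB97M-V/def2-TZVP//B3LYP-D3(BJ)/def2-SVP in the gas phase was 7.4 kcal/mol too high. The two sides are separated by a -104.4 kcal/mol reaction energy in electronic energy between the separate, relaxed molecules of the two sides at ωB97M-V/def2-TZVP//B3LYP-D3(BJ)/def2-SVP in the gas phase. The blind forecast of -68.0 kcal/mol for the reaction energy in electronic energy between the separate, relaxed molecules of the two sides at ωB97M-V/def2-TZVP//B3LYP-D3(BJ)/def2-SVP in the gas phase was 36.4 kcal/mol too high.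

The same saddle point can be quoted in other kinds of energy. Zero-point energy is the vibrational energy that a molecule keeps even in its lowest vibrational state. With it the step has a barrier of -1.5 kcal/mol in electronic energy with zero-point energy above the separated molecules at ωB97M-V/def2-TZVP//B3LYP-D3(BJ)/def2-SVP in the gas phase. The thermal terms lead to a barrier of -1.8 kcal/mol in enthalpy above the separated molecules at ωB97M-V/def2-TZVP//B3LYP-D3(BJ)/def2-SVP in the gas phase. The next kind is a barrier of 11.0 kcal/mol in free energy (harmonic, 1 atm) above the separated molecules at ωB97M-V/def2-TZVP//B3LYP-D3(BJ)/def2-SVP in the gas phase. With the other treatment of the low modes it is a barrier of 11.1 kcal/mol in free energy (low modes after Grimme, 1 atm) above the separated molecules at ωB97M-V/def2-TZVP//B3LYP-D3(BJ)/def2-SVP in the gas phase. In the other standard state the step shows a barrier of 9.2 kcal/mol in free energy (harmonic, 1 M) above the separated molecules at ωB97M-V/def2-TZVP//B3LYP-D3(BJ)/def2-SVP in the gas phase.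

Next come other levels on the same geometries: keeping the structures of the saddle point and of the minima on both sides as B3LYP-D3(BJ)/def2-SVP gave them, the barrier in electronic energy above the separated molecules in the gas phase is -5.4 kcal/mol at B3LYP-D3(BJ)/def2-SVP, -6.2 kcal/mol at PBE0-D3(BJ)/def2-SVP, -0.9 kcal/mol at ωB97X-D/def2-TZVP and -2.4 kcal/mol at ωB97M-V/def2-TZVP. Against the level of the geometry, going from B3LYP-D3(BJ)/def2-SVP to PBE0-D3(BJ)/def2-SVP//B3LYP-D3(BJ)/def2-SVP, in electronic energy in the gas phase, moves the barrier, counted from the separated molecules, by 0.8 kcal/mol, which counts as about the same. In turn, going from B3LYP-D3(BJ)/def2-SVP to ωB97X-D/def2-TZVP//B3LYP-D3(BJ)/def2-SVP, in electronic energy in the gas phase, raises the barrier, counted from the separated molecules, by 4.6 kcal/mol. Solvent models come at the end: going from the gas phase to the SMD (solvation model based on density) continuum model of toluene at B3LYP-D3(BJ)/def2-SVP, in electronic energy, moves the barrier, counted from the separated molecules, by 0.4 kcal/mol, which counts as about the same. For the other solvent, going from the gas phase to the SMD (solvation model based on density) continuum model of acetonitrile at B3LYP-D3(BJ)/def2-SVP, in electronic energy, moves the barrier, counted from the separated molecules, by 0.7 kcal/mol, which counts as about the same.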